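The forecaster thought at once of one silicon and two oxygens. Here is the step as drawn: `C[SiH:6](C)[O:7]/[C:8](C(F)(F)F)=[CH:9]\[C:1](C1CC1)=[O:3]>>C[SiH:6](C)[O:3]/[C:1](C1CC1)=[CH:9]\[C:8](C(F)(F)F)=[O:7]`. The step drawn here, read from left to right, is a 1,5-shift of a silyl group between the two oxygens of a silyl enol ether of a 1,3-dicarbonyl compound.

I read the left side first. The dimethylsilyl group is on O7. O7 is on C8, and C8 carries the trifluoromethyl group. C8 is double-bonded to C9. C9 is joined to C1, and C1 carries the cyclopropyl group and the carbonyl oxygen O3. Now the right side. Silicon is on O3, and O7 is the carbonyl oxygen on C8. So the O3-Si6 bond forms and the O7-Si6 bond breaks. The chain has to answer to that. C1-C9 rises to a double bond, and C8-O7 rises to a double bond. O3-C1 drops to a single bond, and C9-C8 drops to a single bond. I commit to that bookkeeping and move on.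

Now I follow the forecaster from the structures toward a barrier. The forecaster reasoned that the enone unit would hold the two oxygens within reach of one silicon. Both oxygens could then bridge it at once. It pictured a cyclic arrangement that would leave silicon briefly hypercoordinate. The forecaster assumed that silicon would tolerate such expansion readily. The barrier should then stay beneath the cost of any dissociative path.

Next the two ends of the chain. The forecaster argued that the trifluoromethyl group on C8 would pull electron density out of O7 and loosen the bond that breaks. It expected the cyclopropyl group on C1 to enrich O3 and make it a better nucleophile toward silicon. Both effects should lower the barrier somewhat. The forecaster judged that push and pull would roughly cancel in deciding where the silicon sits. The two silicon-oxygen distances should then be stretched beyond a normal single bond and should stay clearly bonding. The transition state should then be central.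

Now the calculation, one bond at a time. I begin with the bond that goes. Silicon is bound to O7 with O7-Si6 at 1.72 Å at the reactant end of the path. The optimised saddle point has O7-Si6 at 1.93 Å at the transition state. The forecast of 1.94 Å for O7-Si6 is 0.01 Å longer than the calculated value and counts as a hit.

Then the bond that comes. Its target is O3-Si6 at 1.73 Å at the product end of the path. The saddle point has O3-Si6 at 1.96 Å at the transition state. The forecast of 1.98 Å for O3-Si6 is 0.02 Å longer than the calculated value and counts as a hit.

How high is the climb? Barriers are counted from the reactant at its lowest located minimum; unless something else is named they are given in free energy (low modes after Grimme, 1 atm), in the gas phase, at ωB97M-V/def2-TZVP//B3LYP-D3(BJ)/def2-SVP. Where does the step end up in energy? The two sides are joined by a reaction energy of 1.4 kcal/mol in free energy (low modes after Grimme, 1 atm) between the separate, relaxed molecules of the two sides at ωB97M-V/def2-TZVP//B3LYP-D3(BJ)/def2-SVP in the gas phase. The climb comes out as a 9.6 kcal/mol barrier in free energy (low modes after Grimme, 1 atm) above the reactant at its lowest located minimum at ωB97M-V/def2-TZVP//B3LYP-D3(BJ)/def2-SVP in the gas phase. The blind forecast of 18.0 kcal/mol for the barrier in free energy (low modes after Grimme, 1 atm) above the reactant at its lowest located minimum at ωB97M-V/def2-TZVP//B3LYP-D3(BJ)/def2-SVP in the gas phase lies 8.4 kcal/mol over the calculated value.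

Last question: how far along the path is the saddle point? By bond order is meant the Wiberg bond order in the IAO basis, by charge the IAO charge, at B3LYP-D3(BJ)/def2-SVP. The two silicon bonds carry an O3-Si6 bond order of 0.44 at the transition state and an O7-Si6 bond order of 0.44. On the C1 side of the chain I have a C1-C9 bond order of 1.26 and an O3-C1 bond order of 1.42. On the C8 side I have a C8-O7 bond order of 1.38 and a C9-C8 bond order of 1.43. O3-Si6 has made 61% of its change in bond order, and O7-Si6 has made 37% of its change in bond order. On average the two forming and breaking bonds stand at 49% of their change in bond order. The calculation adds a synchronicity of 0.75 at the transition state. The blind forecast that the transition state would be central holds: the saddle point is central.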